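How high is the barrier when an imine takes two hydrogens from ethanol in one step, and how far along is the transition state?

Let us begin with what the forecaster could see, and what not. It had the structures, the list of bonds that change and the level of theory, but it had no number from the calculation. You and I can start from the same place.

The reaction as drawn is `C/[N:6]=[CH:5]\C.O[CH2:1][CH3:4]>>O[CH:1]=[CH2:4].C[NH:6][CH2:5]C`. Partner A is `[CH3:4][CH2:1]O`, which bears C1, H1, H4 and C4, and partner B is `C/[CH:5]=[N:6]\C`, which bears C5 and N6. Look first at partner A. C1 carries the hydroxyl group, and C4 is the methyl carbon joined to it. In partner B, C5 and N6 are the two ends of the double bond, and each of them bears a methyl group. H1 moves from C1 to C5, and H4 moves from C4 to N6 in the same step. So two bonds must form, H1-C5 and H4-N6, and two must break, C1-H1 and C4-H4. Meanwhile C1-C4 gains double-bond character and C5-N6 drops to a single bond. At the transition state the reacting atoms form a ring of six atoms.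

Now follow the forecaster's reasoning, one point at a time. The forecaster reasoned that the hydroxyl group on C1 should make H1 hydride-like. It expected that hydrogen to suit the imine carbon C5. The forecaster judged C4-H4 to be the weak part, because a methyl carbon should hold its hydrogen strongly and give it up at a cost. The forecaster reasoned that polar help on the H1 side would trim the barrier only slightly. From these points it arrived at a barrier figure of its own. The forecaster expected the enol to be a costly product, so the step should run uphill. It reasoned that such a step should have a transition state resembling the products, with C4-H4 already well stretched and H1-C5 already fairly short. The forecaster concluded that the transition state would be late.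

With that in mind, let us turn to the calculation, taking the energies first. Barriers are counted from the separated molecules; unless something else is named they are given in electronic energy, in the gas phase, at M06-2X/def2-TZVP//B3LYP-D3(BJ)/def2-SVP. Between the two sides of the equation stands a reaction energy of 2.2 kcal/mol in electronic energy between the separate, relaxed molecules of the two sides at M06-2X/def2-TZVP//B3LYP-D3(BJ)/def2-SVP in the gas phase. The climb to the transition state comes to a barrier of 50.5 kcal/mol in electronic energy above the separated molecules at M06-2X/def2-TZVP//B3LYP-D3(BJ)/def2-SVP in the gas phase. The blind forecast of 48.0 kcal/mol for the barrier in electronic energy above the separated molecules at M06-2X/def2-TZVP//B3LYP-D3(BJ)/def2-SVP in the gas phase came out 2.5 kcal/mol too low.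

Next comes the geometry, beginning with the hydrogen that lands on carbon. The path ends with H1-C5 measuring 1.12 Å at the product end of the path and passes through H1-C5 measuring 1.33 Å at the transition state. The forecast of 1.38 Å for H1-C5 came out 0.05 Å too long, which counts as a hit.

Now take the bond that leaves the methyl carbon. It starts from C4-H4 measuring 1.10 Å at the reactant end of the path and stands at C4-H4 measuring 1.36 Å at the transition state. The forecast of 1.45 Å for C4-H4 came out 0.09 Å too long, which counts as a hit.

Two bonds remain to be looked at. C1-H1 at the transition state, 1.41 Å, is longer than C4-H4, 1.36 Å. On nitrogen, the optimised saddle point has H4-N6 measuring 1.30 Å at the transition state, and the path ends with H4-N6 measuring 1.02 Å at the product end of the path.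

Lengths are only one way of asking how far each bond has come, so let us also use bond orders. The bond orders are of Wiberg's kind, in the IAO basis and the charges are IAO charges, at B3LYP-D3(BJ)/def2-SVP. On the forming side, H1-C5 stands at 54% of its change in bond order at the transition state, and H4-N6 stands at 50% of its change in bond order. On the breaking side, C1-H1 stands at 54% of its change in bond order, and C4-H4 stands at 51% of its change in bond order. The two bonds between heavy atoms show C1-C4 with a bond order of 1.29 and C5-N6 with a bond order of 1.32. The path has a single stage, with a synchronicity of 0.98 at the transition state. The four forming and breaking bonds have made 52% of their change in bond order on average at the transition state. The blind forecast that the transition state would be late does not hold: the transition state is central.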